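`O=C1CC[N+:4](=[CH2:5])[N-:6]1.O=C[CH:8]=[CH2:9]>>O=C[C@@H:8]1[N:6]2C(=O)CC[N:4]2[CH2:5][CH2:9]1`

`O=C1CC[N+:4](=[CH2:5])[N-:6]1.C[CH:8]=[CH2:9]>>C[C@@H:8]1[N:6]2C(=O)CC[N:4]2[CH2:5][CH2:9]1`

The two reactions drawn here belong to one class: read from left to right, each is a 1,3-dipolar cycloaddition of an azomethine imine to an alkene.

Same in both: the partner on the left, a five-membered ring made of N4, N6, a carbonyl carbon and two methylene carbons. N4 carries the plus charge and a double bond out of the ring to the methylene carbon C5; N6, its neighbour, carries the minus charge and is bonded to the carbonyl carbon. Also the same: the alkene's double bond C9-C8, with C9 a methylene end. Two bonds form in each reaction, C5-C9 and N6-C8, and no bond breaks as drawn. C5-N4 drops to a single bond, and C9-C8 drops to a single bond. The one change is the group on C8: the formyl member has a formyl group there, the methyl member a methyl group. The group therefore sits directly on an atom of a new bond, N6-C8, and C9 carries hydrogens alone. Each product is neutral, with two five-membered rings sharing the bond between the two nitrogens: the original ring, its carbonyl still in place, and a new ring of N4, C5, C9, C8 and N6.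

The geometries come from B3LYP-D3(BJ)/def2-SVP for both levels; electronic energy and the gas phase apply to every barrier here; which barrier is the lower is said only for gaps over 1.0 kcal/mol; either member's barrier starts from the separated molecules. The members are compared by their endo transition states, and the exo ones are left out.

At M06-2X/def2-TZVP one finds a barrier of 3.1 kcal/mol for the formyl member and of 10.7 kcal/mol for the methyl member; the gap is 7.6 kcal/mol, and the lower barrier is the formyl member's.

At ωB97M-V/def2-TZVP, the formyl member has a barrier of 3.3 kcal/mol and the methyl member one of 10.1 kcal/mol: the two lie 6.8 kcal/mol apart, and the formyl member has the lower barrier.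

With the change of level the formyl member's barrier moves by +0.2 kcal/mol and the methyl member's by -0.6 kcal/mol; the gap between the two, counted as the methyl member's barrier less the formyl member's, changes from +7.6 kcal/mol to +6.8 kcal/mol, by 0.8 kcal/mol.

Among 242 counted pairs that 267 reactions of the class form, the same change of level moves a barrier by 0.7 kcal/mol in the median and a pair's gap by 0.2 kcal/mol, sizes without sign; eight of ten gaps move by 0.4 kcal/mol or less; where the gap is called at M06-2X/def2-TZVP, in 189 pairs, the order holds at ωB97M-V/def2-TZVP in 182, turns in none and is too close to call in 7; the class's count takes in this pair too.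

With a further pair of the class in view, the gap at M06-2X/def2-TZVP carries over to ωB97M-V/def2-TZVP as it is, within 0.4 kcal/mol in eight cases of ten; a barrier by itself moves by 0.7 kcal/mol in the median, at least twice as far as a gap (0.2 kcal/mol); these numbers leave aside how near either level comes to the truth.

This pair's gap moves by 0.8 kcal/mol, beyond the allowance of 0.4 kcal/mol; the order of the two holds, with the formyl member the lower at M06-2X/def2-TZVP as at ωB97M-V/def2-TZVP.

How often such an estimate holds was counted on some computed cases of the class; for further cases it may hold less often.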